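`C[C:4]1(C)[O:6][CH:2]=[C:5]1C(=O)C(F)(F)F>>C[C:4](C)=[C:5](C(=O)C(F)(F)F)[CH:2]=[O:6]`

`C[C:4]1(C)[O:6][CH:2]=[C:5]1c1ccoc1>>C[C:4](C)=[C:5](c1ccoc1)[CH:2]=[O:6]`

Each of the two reactions drawn here, read from left to right, is a four-electron ring opening of a 2H-oxete.

The core is the same in the trifluoroacetyl member and the 3-furyl member: a four-membered ring of three carbons and one oxygen, with one carbon-carbon double bond inside it. Going round the ring, O6 is joined to C2, C2 is double-bonded to C5, C5 is joined to C4, and C4 is joined back to O6. C4 carries two methyl groups, and C2 carries one hydrogen. In both reactions the one bond that breaks is O6-C4, and that opens the ring. As drawn, O6-C2 rises to a double bond, C5-C4 rises to a double bond, and C2-C5 drops to a single bond. The one thing changed is the group on C5. The trifluoroacetyl member has a carbonyl carbon there, bearing a trifluoromethyl group; the 3-furyl member has a furan ring, joined through one of its carbons. That group sits directly on a reacting atom: both ring bonds of C5 change order, and it stays attached to the same three neighbours. Each product is an open-chain aldehyde: C2 and O6 form the aldehyde group on C5, and C5 is double-bonded to C4, which keeps its two methyl groups.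

No lower barrier is named where the two lie within 1.0 kcal/mol; both media are asked on one set of geometries, optimised in the gas phase; for either member a barrier is the height above the reactant at its lowest located minimum; the numbers compared are electronic energies at B3LYP-D3(BJ)/def2-SVP. In the gas phase one finds a barrier of 18.9 kcal/mol for the trifluoroacetyl member and of 25.1 kcal/mol for the 3-furyl member: the two lie 6.2 kcal/mol apart, and the trifluoroacetyl member has the lower barrier. The trifluoroacetyl member's barrier stands at 17.6 kcal/mol and the 3-furyl member's at 24.1 kcal/mol in a conductor-like polarizable continuum model of toluene; the trifluoroacetyl member's is the lower by 6.5 kcal/mol. The barriers move by -1.3 kcal/mol for the trifluoroacetyl member and by -1.0 kcal/mol for the 3-furyl member between the gas phase and the conductor-like model of toluene; the gap, the 3-furyl member's barrier less the trifluoroacetyl member's, goes from +6.2 kcal/mol to +6.5 kcal/mol: a move of 0.3 kcal/mol. Over 368 counted pairs, made of 264 reactions of this class, barriers move by 1.0 kcal/mol in the median, gaps by 0.2 kcal/mol, each taken without its sign; in eight of ten pairs the gap moves by 0.5 kcal/mol at most; of the 296 pairs whose gap is called in the gas phase, the order is kept in the conductor-like model of toluene by 289, turned round by none and too close to call for 7; this pair is one of those counted. Should a further pair of this class come up, the gap in the gas phase stands for the gap in the conductor-like model of toluene, give or take 0.5 kcal/mol in eight cases of ten; against a gap's 0.2 kcal/mol, a barrier's own median move is 1.0 kcal/mol: twice as much or more; what is counted is how the change of medium carries through a pair, not the error of the continuum model. Here the gap moves by 0.3 kcal/mol and so lies within the 0.5 kcal/mol that eight of ten keep; the trifluoroacetyl member has the lower barrier in the gas phase and in the conductor-like model of toluene alike: the order holds.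

How often such an estimate holds was counted on some computed cases of the class; for further cases it may hold less often.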